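Isobutyl member: `CC(C)C/[CH:4]=[CH:5]/[CH2:9][SiH:8](C)C>>CC(C)C[C@H:4]([CH:5]=[CH2:9])[SiH:8](C)C`

Chloro member: `C[SiH:8](C)[CH2:9]/[CH:5]=[CH:4]/Cl>>C[SiH:8](C)[C@H:4](Cl)[CH:5]=[CH2:9]`

Read from left to right, both reactions drawn here are of one class: each is a 1,3-silyl shift of an allylsilane.

One swap separates the two: the isobutyl member has an isobutyl group on C4, and the chloro member has a chlorine atom there. The rest of the drawing is shared. Each reactant is an open chain with a double bond between C4 and C5. C5 is attached to the methylene carbon C9, and C9 is bonded to the silicon, Si8. Si8 carries one hydrogen and two methyl groups, and it keeps all three throughout.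

Bond changes, same for both reactions: Si8-C9 breaks and Si8-C4 forms. C5-C4 drops to a single bond, and C9-C5 rises to a double bond.

Note the position of the swapped group: it sits directly on a reacting atom, the carbon that takes up the silicon. In each product, C4 is a stereocentre bearing Si8, a hydrogen, the swapped group and a terminal vinyl unit made of C5 and C9.

The barriers are given in electronic energy, in the gas phase; which barrier is the lower is said only for gaps over 1.0 kcal/mol; both members' barriers are counted from the reactant at its lowest located minimum; each structure is the one optimised at B3LYP-D3(BJ)/def2-SVP, whatever the level of its energy.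

The isobutyl member's barrier stands at 51.3 kcal/mol and the chloro member's at 52.3 kcal/mol at B3LYP-D3(BJ)/def2-SVP; the gap, 1.0 kcal/mol, is too close to call.

For the isobutyl member the barrier at ωB97M-V/def2-TZVP is 48.9 kcal/mol, for the chloro member it is 50.4 kcal/mol; the gap is 1.5 kcal/mol, and the lower barrier is the isobutyl member's.

Set against B3LYP-D3(BJ)/def2-SVP, ωB97M-V/def2-TZVP moves the isobutyl member's barrier by -2.4 kcal/mol and the chloro member's by -1.9 kcal/mol; the gap between the two, counted as the chloro member's barrier less the isobutyl member's, changes from +1.0 kcal/mol to +1.5 kcal/mol, by 0.5 kcal/mol.

Taking the counted pairs of the class together, 257 pairs of 198 reactions, the median size of a barrier's move is 0.8 kcal/mol, that of a gap's move 0.5 kcal/mol; 1.5 kcal/mol or less is the move of eight gaps in ten; taken over the 166 pairs whose gap is called at B3LYP-D3(BJ)/def2-SVP: the same order at ωB97M-V/def2-TZVP in 142, the other order in none, too close to call in 24; this pair is one of those counted.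

Turning to a further pair of the class, the gap at ωB97M-V/def2-TZVP is usually found within 1.5 kcal/mol of the gap at B3LYP-D3(BJ)/def2-SVP; against a gap's 0.5 kcal/mol, a barrier's own median move is 0.8 kcal/mol: more, but not twice as much; these numbers leave aside how near either level comes to the truth.

Here the gap moves by 0.5 kcal/mol, which is within the allowance of 1.5 kcal/mol; the order of the two is too close to call at B3LYP-D3(BJ)/def2-SVP and called at ωB97M-V/def2-TZVP, with the isobutyl member the lower.

How often such an estimate holds was counted on some computed cases of the class; for further cases it may hold less often.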